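In `FC(F)(F)[C:1]#[CH:2].c1ccc2c(c1)O[B:8]([Cl:5])O2>>FC(F)(F)/[C:1](=[CH:2]/[B:8]1Oc2ccccc2O1)[Cl:5]`, the trifluoromethyl group sits on C1 of the alkyne and a hydrogen sits on C2. B8 carries Cl5 and two oxygens of a ring that is fused to a benzene ring. Partner A is `[CH:2]#[C:1]C(F)(F)F`, which bears C1 and C2, and partner B is `[Cl:5][B:8]1Oc2ccccc2O1`, which bears Cl5 and B8.

As drawn, from left to right, this step is a haloboration of an alkyne, boron and the halogen adding to one side over four centres.

Which bonds have to change? Two bonds form, C2-B8 and C1-Cl5, and B8-Cl5 breaks. So the carbon with the hydrogen ends up on boron, and the carbon with the trifluoromethyl group ends up with the chlorine. C2-C1 stays in place, drawn triple on the left and double on the right. What does the saddle point look like, with all three of these bonds in play? What does each partner pay to reach it, how high does it lie, and where does the step end?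

Start with the geometry. The saddle point, which has a single imaginary frequency of 330i cm-1, shows lengths of 1.73 Å for C2-B8 and 2.37 Å for C1-Cl5 and 1.93 Å for B8-Cl5 at the transition state. The reactant side shows B8-Cl5 measuring 1.74 Å at the reactant end of the path. The two new bonds end with C2-B8 measuring 1.54 Å at the product end of the path and C1-Cl5 measuring 1.73 Å.

For the next questions, charges are IAO charges and bond orders are Wiberg bond orders in the IAO basis, at B3LYP-D3(BJ)/def2-SVP. How far has each bond come at the saddle point? C2-B8 stands at 60% of its change in bond order at the transition state; C1-Cl5 stands at 30% of its change in bond order; B8-Cl5 stands at 35% of its change in bond order. Comparing the new bond on boron with the other two, at the transition state, C1-Cl5 is less advanced than C2-B8, and C2-B8 is further along than B8-Cl5 at the transition state.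

Where does this place the saddle point between the two ends? On average the three forming and breaking bonds stand at 42% of their change in bond order at the transition state, and the transition state is central. As for the whole path, along the path the bonds change in one stage.

Which pairing of frontier orbitals lies closer? Here the gap from the HOMO of partner B to the LUMO of partner A at B3LYP-D3(BJ)/def2-SVP, 6.5 eV, is smaller than the gap from the HOMO of partner A to the LUMO of partner B at B3LYP-D3(BJ)/def2-SVP, 8.2 eV. The charges on the carbon that receives the chlorine can be read along the path as well: C1 carries a charge of -0.09 e on C1 at the reactant end of the path and then a charge of 0.09 e on C1 at the transition state.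

Now the energies, for which energies are given in enthalpy at ωB97M-V/def2-TZVP//B3LYP-D3(BJ)/def2-SVP in the gas phase and a barrier is counted from the separated molecules, unless something else is named. What does it cost to bend each partner into shape? In the calculation, the electronic distortion energy of partner A at B3LYP-D3(BJ)/def2-SVP in the gas phase, 18.4 kcal/mol, is smaller than that of partner B, 27.5 kcal/mol. Once the two bent partners meet, there is an electronic interaction energy of -17.6 kcal/mol between the two distorted partners at the transition state at B3LYP-D3(BJ)/def2-SVP in the gas phase.

How high is the climb in all? The computed answer is a barrier of 34.8 kcal/mol in enthalpy above the separated molecules at ωB97M-V/def2-TZVP//B3LYP-D3(BJ)/def2-SVP in the gas phase.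

And where does the step end? The product side lies at a reaction energy that comes to -21.2 kcal/mol in enthalpy between the separate, relaxed molecules of the two sides at ωB97M-V/def2-TZVP//B3LYP-D3(BJ)/def2-SVP in the gas phase.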